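`N#C[c:9]1[cH:1][cH:2]o[cH:4]1.C[C:8](c1ncco1)=[S:6]`

What happens to the barrier when the oxazol-2-yl group on C8 of the thioketone is swapped for a methoxymethyl group?

Let us begin with the bonds. Two bonds have to be made in `N#C[c:9]1[cH:1][cH:2]o[cH:4]1.C[C:8](c1ncco1)=[S:6]>>C[C@@:8]1(c2ncco2)[C@H:2]2O[C@H:4]([C:9](C#N)=[CH:1]2)[S:6]1`: C2-C8 and C4-S6. As drawn, C8-S6 drops to a single bond and C1-C9 rises to a double bond. In the other member, `N#Cc1ccoc1` meets `COC[C:8](C)=[S:6]`. C8 carries a methyl group in both members. The varied group sits directly on C8, an atom that takes one of the new bonds.

That leaves some open questions. How high is each barrier? How far has each new bond come at the transition state? What charge sits on C8 and on S6 there?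

For the energies that come next, unless the sentence names something else, read every energy as electronic energy at ωB97M-V/def2-TZVP on geometries from B3LYP-D3(BJ)/def2-SVP in the gas phase and every barrier as measured from the separated molecules. In the calculation, going from the oxazol-2-yl member to the methoxymethyl member lowers the barrier in electronic energy above the separated molecules at ωB97M-V/def2-TZVP//B3LYP-D3(BJ)/def2-SVP in the gas phase by 1.4 kcal/mol, from 11.9 kcal/mol to 10.5 kcal/mol. A second pair of barriers stands beside these: the barrier in electronic energy above the separated molecules at B3LYP-D3(BJ)/def2-SVP in the gas phase for the oxazol-2-yl member, 9.3 kcal/mol, is higher than that for the methoxymethyl member, 6.4 kcal/mol.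

Now for the transition states, where by bond order is meant the Wiberg bond order in the IAO basis, by charge the IAO charge, at B3LYP-D3(BJ)/def2-SVP. How far along the path does each member stand? The transition state is central in both members.

Take the bond at the varied position, C2-C8, and its partner C4-S6: how do they compare in the methoxymethyl member? C2-C8 and C4-S6 are about equally far along at the transition state of the methoxymethyl member. For the two forming bonds across the pair, the mean share of their change in bond order that the two forming bonds have made at the transition state of the methoxymethyl member, 45%, is smaller than that at the transition state of the oxazol-2-yl member, 51%. How evenly do they change? The synchronicity at the transition state of the oxazol-2-yl member, 0.87, is smaller than that at the transition state of the methoxymethyl member, 0.96.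

Where does the step end? The reaction energy in electronic energy between the separate, relaxed molecules of the two sides at ωB97M-V/def2-TZVP//B3LYP-D3(BJ)/def2-SVP in the gas phase for the oxazol-2-yl member, -11.7 kcal/mol, is higher than that for the methoxymethyl member, -14.7 kcal/mol.

Then come the charges on the reacting atoms. The two members are about the same in the charge on C2 and the charge on C4, all at the transition state. At the atom that carries the varied group, the charge on C8 at the transition state of the oxazol-2-yl member, -0.11 e, is more negative than that at the transition state of the methoxymethyl member, -0.07 e. At the other end of C8-S6, the charge on S6 at the transition state of the oxazol-2-yl member, -0.02 e, is more positive than that at the transition state of the methoxymethyl member, -0.11 e.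

Does the charge on S6 go along with the barrier here?

In this pair the lower barrier in electronic energy above the separated molecules at ωB97M-V/def2-TZVP//B3LYP-D3(BJ)/def2-SVP in the gas phase goes with the more negative charge on S6 at the transition state.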